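Student: when people quote the barrier of this cycloaddition, which number do they mean?

Start with the molecules as drawn. In `C[C:4]#[N+:6][O-:3]` a methyl group sits on C4, and O3 carries the formal negative charge next to the positively charged N6. In `CC(=O)O[C:5]1=[CH:1]CCC1` the acetate oxygen is attached to C5, C1 carries a hydrogen, and both carbons belong to a five-membered ring. C4-C1 forms and O3-C5 forms, giving `CC(=O)O[C@@]12CCC[C@@H]1C(C)=NO2`; at the transition state the reacting atoms form a ring of five atoms.

From the structures alone, the forecaster reasoned that the linear dipole would have to bend on the way to the saddle point. It reasoned that a ring-bound alkene with three substituents should react with more effort than a simple terminal one. The forecaster expected the fully substituted C5 and its ester group to add some further cost. For the reaction energy, the forecaster argued that two new single bonds would replace two pi components, and that the dipole would give up its high energy. It expected a large release, somewhat reduced by the substituted alkene and the two fused rings.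

Now a convention is needed: what follows is electronic energy at ωB97M-V/def2-TZVP on geometries from B3LYP-D3(BJ)/def2-SVP in the gas phase wherever nothing else is named, with each barrier counted from the separated molecules. For the saddle point the calculation finds a 10.9 kcal/mol barrier in electronic energy above the separated molecules at ωB97M-V/def2-TZVP//B3LYP-D3(BJ)/def2-SVP in the gas phase. On that height, the blind forecast of 14.0 kcal/mol for the barrier in electronic energy above the separated molecules at ωB97M-V/def2-TZVP//B3LYP-D3(BJ)/def2-SVP in the gas phase came out 3.1 kcal/mol too high. The products side comes out with a reaction energy in electronic energy between the separate, relaxed molecules of the two sides at ωB97M-V/def2-TZVP//B3LYP-D3(BJ)/def2-SVP in the gas phase that comes to -58.2 kcal/mol. The blind forecast of -42.0 kcal/mol for the reaction energy in electronic energy between the separate, relaxed molecules of the two sides at ωB97M-V/def2-TZVP//B3LYP-D3(BJ)/def2-SVP in the gas phase came out 16.2 kcal/mol too high.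

The same saddle point can be quoted in other kinds of energy. Taking the vibrations at rest into account, going from electronic energy to electronic energy with zero-point energy at B3LYP-D3(BJ)/def2-SVP in the gas phase moves the barrier, counted from the separated molecules, by 0.9 kcal/mol, which counts as about the same. One step further, going from electronic energy to enthalpy at B3LYP-D3(BJ)/def2-SVP in the gas phase moves the barrier, counted from the separated molecules, by 0.2 kcal/mol, which counts as about the same. The free energy is another matter: going from electronic energy to free energy (harmonic, 1 atm) at B3LYP-D3(BJ)/def2-SVP in the gas phase raises the barrier, counted from the separated molecules, by 13.5 kcal/mol, which leaves a 24.3 kcal/mol barrier in free energy (harmonic, 1 atm) above the separated molecules at ωB97M-V/def2-TZVP//B3LYP-D3(BJ)/def2-SVP in the gas phase. With the soft vibrations treated differently the result is a 24.4 kcal/mol barrier in free energy (low modes after Grimme, 1 atm) above the separated molecules at ωB97M-V/def2-TZVP//B3LYP-D3(BJ)/def2-SVP in the gas phase. The standard state fixes the concentration at which every species is counted, one mole per litre being the usual choice for dissolved molecules in place of the pressure of one atmosphere. Quoted that way, the number is a 22.5 kcal/mol barrier in free energy (low modes after Grimme, 1 M) above the separated molecules at ωB97M-V/def2-TZVP//B3LYP-D3(BJ)/def2-SVP in the gas phase.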